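`[cH:9]1[cH:5][cH:6][n:4][n:3][cH:11]1.C/[CH:8]=[CH:7]/C>>C[C@H:8]1[C@@H:6]2[CH:5]=[CH:9][C@@H:11]([N:3]=[N:4]2)[C@@H:7]1C`

`[cH:9]1[cH:5][cH:6][n:4][n:3][cH:11]1.CS(=O)(=O)/[CH:7]=[CH:8]/C>>CS(=O)(=O)[C@@H:7]1[C@H:11]2[CH:9]=[CH:5][C@H:6]([N:4]=[N:3]2)[C@H:8]1C`

The two reactions shown share their class: either one, taken from left to right as drawn, is a Diels-Alder reaction of an azine with an alkene or allene.

The two reactions differ at one place, the group on C7: the methyl member carries a methyl group there, the methylsulfonyl member a methylsulfonyl group, attached through its sulfur. On the left-hand side of each stand two molecules: a six-membered ring of four carbons, C5, C6, C9 and C11, and two adjacent nitrogens, N3 and N4; and an alkene whose double bond joins C7 to C8, with a methyl group on C8. On the right-hand side of each stands one bicyclic molecule with C6 and C11 as bridgeheads, linked by three two-atom bridges: N3 and N4, C5 and C9, C7 and C8. It has two bonds that the left-hand side lacks: C6-C8 and C11-C7 form. None of the bonds between these atoms breaks. C8-C7 drops to a single bond, as do C6-N4, N3-C11, C5-C6 and C9-C11, while N4-N3 and C9-C5 each rise to a double bond. The changed group sits on C7 on both sides, directly on an atom whose bonds change: on the left on a carbon of the alkene, on the right on a ring carbon bonded to C11 and C8.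

Either member's reaction energy is a difference between the separate, relaxed molecules of the two sides: right-hand side less left-hand side; lower means further towards the negative; at 1.0 kcal/mol or less apart, two reaction energies are too close to call; gas phase and electronic energy are common to the four reaction energies; reactants and products keep the structures optimised at B3LYP-D3(BJ)/def2-SVP, at whichever level their energy is computed. At B3LYP-D3(BJ)/def2-SVP the reaction energy of the methyl member is -7.6 kcal/mol and that of the methylsulfonyl member -12.6 kcal/mol; the methylsulfonyl member's reaction energy is the lower of the two, by 5.0 kcal/mol. The methyl member has a reaction energy of -2.0 kcal/mol at B3LYP-D3(BJ)/def2-TZVP, the methylsulfonyl member one of -4.5 kcal/mol; the two differ by 2.5 kcal/mol, with the methylsulfonyl member the lower. The difference, the methylsulfonyl member's reaction energy less the methyl member's, is itself a reaction energy: that of a formal exchange, the methylsulfonyl member's reaction run forwards and the methyl member's run backwards. Putting B3LYP-D3(BJ)/def2-TZVP in place of B3LYP-D3(BJ)/def2-SVP shifts the methyl member's reaction energy by +5.6 kcal/mol and the methylsulfonyl member's by +8.1 kcal/mol; the difference reads -5.0 kcal/mol at B3LYP-D3(BJ)/def2-SVP and -2.5 kcal/mol at B3LYP-D3(BJ)/def2-TZVP and so changes by 2.5 kcal/mol. Within the class (319 counted pairs from 277 reactions), signs aside, the median is 5.9 kcal/mol for a reaction energy's shift and 0.6 kcal/mol for a difference's change, and 1.2 kcal/mol bounds the change in eight pairs out of ten; a lower member can be named at B3LYP-D3(BJ)/def2-SVP in 233 pairs: at B3LYP-D3(BJ)/def2-TZVP the same member is lower in 206, the other in none, and the call is too close in 27; this pair was itself counted for the class. For one more pair from the class, the difference at B3LYP-D3(BJ)/def2-SVP serves as the estimate at B3LYP-D3(BJ)/def2-TZVP, to within 1.2 kcal/mol eight times out of ten; the lower member stays the lower in 206 of 233 pairs that can be ranked; single reaction energies are shifted at least twice as much, 5.9 kcal/mol against 0.6 kcal/mol in the median; the 1.2 kcal/mol reflects how the differences scatter, not how accurate either level is. This pair: a change of 2.5 kcal/mol in the difference, outside the 1.2 kcal/mol that covers eight pairs in ten; the methylsulfonyl member stays the lower member, at B3LYP-D3(BJ)/def2-SVP and at B3LYP-D3(BJ)/def2-TZVP.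

How often such an estimate holds was counted on some computed cases of the class; for further cases it may hold less often.

For steps of this kind the more reliable ωB97M-V/def2-TZVP puts the reaction energy about 10 kcal/mol lower than B3LYP-D3(BJ)/def2-TZVP does.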